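How far along its path does the saddle point of this step lie, and does the step go with the others of its class?

Let us take it slowly and begin with the drawing: `C[n:5]1[n:3][n:1][c:8](-c2ccc(Cc3ccccc3)o2)[n:2]1>>C[N-:5][N+:2]#[C:8]c1ccc(Cc2ccccc2)o1.[N:3]#[N:1]`. Start with what sits on the reacting atoms. A methyl group sits on N5. A furan ring sits on C8, joined through one of the two furan carbons bonded to the furan oxygen. The other of those two carbons carries a benzyl group, a methylene joined to a phenyl ring. N1, N2 and N3 carry no group at all.

Now look at the reactant as a whole, `C[n:5]1[n:3][n:1][c:8](-c2ccc(Cc3ccccc3)o2)[n:2]1`. It is a tetrazole: a ring of five atoms, four of them nitrogen and one carbon. Go round it from the nitrogen with the methyl group: N5 is bonded to N3, N3 to N1, N1 to C8, C8 to N2, and N2 back to N5.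

As drawn, from left to right, this step is a loss of dinitrogen from a 2,5-disubstituted tetrazole to a nitrile imine.

Here is the account of the step, bond by bond. Two bonds of the ring break: C8-N1 breaks, and N5-N3 breaks. The sides of the drawing show no bond between atoms that were unbonded on the left. Cutting the ring at those two places leaves two parts. One part holds N3 and N1, and it leaves as dinitrogen, `[N:3]#[N:1]`, with N3-N1 drawn as a triple bond. The other part is `C[N-:5][N+:2]#[C:8]c1ccc(Cc2ccccc2)o1`, an open chain that runs from the methyl group through N5 and N2 to C8 and on to the furan ring.

Check each atom's neighbours on the right. C8 keeps N2 and the furan ring, and C8-N2 is drawn as a triple bond. N2 keeps C8 and N5. N5 keeps N2 and the methyl group. N3 and N1 have each other as their one neighbour. The formal charges appear on the right as well: a positive one on N2 and a negative one on N5, while the reactant and the dinitrogen are drawn with none. The furan ring and the benzyl group on it stay as drawn, and the methyl group stays on N5.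

Energies are electronic, at B3LYP-D3(BJ)/def2-SVP in the gas phase, counted from the minimum at the reactant end of the path; how far a bond has come means the share made of its change in Wiberg bond order between the path's two ends.

43.3 kcal/mol is the barrier, +21.2 kcal/mol the reaction energy.

The saddle point in numbers: C8-N1 1.81 Å (bond order 0.53) and N5-N3 2.09 Å (bond order 0.37).

66%: so far, on the mean, the two breaking bonds have come at the saddle point; over 74 steps of the class, computed alike, the median is 68%, and the middle eight tenths run from 67% to 71%: this step lies at the lower edge of that span, within a point of its end.

These steps split at their median reaction energy, +20.4 kcal/mol: the less uphill half has its saddle points at a median of 68%, the other half at 69%: within a point of each other: in this class the two halves do not part; this step is of the more uphill half.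

Three classes computed alike, in the order of their median reaction energies, each with that median and with the median of how far the bonds have come at its saddle points: 149 steps of the kind a 1,3-dipolar cycloaddition of a nitrile imine to an alkyne: -107.9 kcal/mol, 15%; 195 steps of the kind a rearrangement of an isocyanide to a nitrile: -19.3 kcal/mol, 61%; this step's own class, 74 steps: +20.4 kcal/mol, 68%.

Within 3 points of the median of this step's class: there lie eight of ten or more of its steps, and so much a next step of the class has to allow for.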